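Start with the groups on the ring of `C[C@@H:7]1[CH2:2][C:9](CC#N)=[N:5]1`. C7 carries a methyl group and one hydrogen, C9 carries a cyanomethyl group, C2 is a bare methylene, and N5 carries nothing beyond its ring bonds. Count the ring: four atoms, three of them carbon and one nitrogen. Where is the double bond? It joins C9 to N5, and the two remaining ring atoms, C2 and C7, are joined to each other by a single bond. C7 is the one stereocentre as drawn.

Now look across the arrow at `C/[CH:7]=[N:5]\[C:9](CC#N)=[CH2:2]`. What has become of the ring? The product is an open chain with the same atoms, running from the methyl group through C7, N5 and C9 to C2, and the cyanomethyl group stays on C9. Which bond must go, then? Compare the connections and you find one answer: C2-C7 breaks. No new pair of atoms becomes bonded, so everything else is a matter of where the double bonds stand. The reactant has one double bond, and the product has two, with the single bond C9-N5 between them. So N5 stays attached to both its carbons, C7 turns into a doubly bonded carbon that keeps its methyl group and hydrogen, and its stereocentre is gone. C2 ends up as a terminal methylene with the two hydrogens it started with. Does any hydrogen change places? None does. And the cyano group? It is drawn the same on both sides, and so is the methylene that links it to C9. All the bond changes therefore sit on the ring atoms of the reactant.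

How high is the barrier to opening this ring? Energies are electronic, at B3LYP-D3(BJ)/def2-SVP; the barrier is counted from the minimum at the reactant end of the path; each number in a solvent rests on single points at the gas-phase geometries and is set against the gas phase; 0.5 kcal/mol or less counts as about the same. For the opening of this ring, the calculation gives a barrier of 38.5 kcal/mol in the gas phase. With the conductor-like model, acetonitrile raises the barrier by 0.4 kcal/mol; toluene raises it by 0.2 kcal/mol: both count as about the same as in the gas phase. With SMD, acetonitrile raises the barrier by 1.4 kcal/mol; toluene raises it by 1.1 kcal/mol. Between the conductor-like model and SMD the barrier differs most for acetonitrile: by 1.0 kcal/mol, SMD's being the higher. Charges are IAO charges. The labelled atoms are C2, N5, C7 and C9, the atoms of the ring as drawn: C2-C7 breaks, C2-C9 rises to a double bond, N5-C7 rises to a double bond and C9-N5 drops to a single bond. At the transition state the labelled atoms bear 0.14 e more charge, signs aside, than at the reactant end of the path. Take 100 steps computed alike whose labelled atoms bear over 0.10 e more charge, signs aside, at the transition state: acetonitrile in the conductor-like model lowers the barrier in 64 of them, leaves it about the same in 20 and raises it in 16; this step is among the 20 with about the same barrier; in SMD acetonitrile raises this step's barrier.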